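What barrier does the calculation give for the step `N[C:5](N)(C[C:2](O)=[O:3])[C:6](=O)[NH2:7]>>N[C:5]1(N)C[C:2]1(O)[OH:3].O=[C:6]=[NH:7]`, and what allowance belongs to a next step of its class? C5-C2 and O3-H7 have to be made, and C5-C6 and N7-H7 have to be broken. A carbon-carbon bond forms, a hydrogen-oxygen bond forms, a carbon-carbon bond breaks, a hydrogen-nitrogen bond breaks, a carbon-nitrogen single bond becomes a double bond and a carbon-oxygen double bond becomes a single bond: this step and the other members of its class, steps that start from one molecule, taken from a public data set and computed anew, share this pattern of bonds. Membership goes by the changing bonds and by which of them share an atom, not by what else the molecule bears; the largest member has 10 non-hydrogen atoms.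

The reactant is a single molecule holding a carboxylic acid and a primary amide at the two ends of a chain of four carbons, which runs from C2 through a methylene carbon and C5 to C6. C2 is the acid carbon: it bears a hydroxyl group and the doubly bonded O3. C5 bears two amino groups besides the methylene carbon and C6, and has no hydrogen. C6 is the amide carbon, with its doubly bonded oxygen and N7, and N7 bears H7 and one further hydrogen. H7 passes from N7 to O3, and C6 leaves C5, taking N7 and its oxygen with it as a separate molecule. C6-N7 rises to a double bond, and C2-O3 drops to a single bond. At the saddle point the reacting atoms C5, C2, O3, H7, N7 and C6 form a ring of six atoms. The first product, `N[C:5]1(N)C[C:2]1(O)[OH:3]`, is new in its three-membered ring of C5, C2 and the methylene carbon; C2 now bears two hydroxyl groups, and C5 two amino groups and two ring bonds. The second product, `[NH:7]=[C:6]=O`, is isocyanic acid, with N7 left bearing one hydrogen.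

Electronic energies in the gas phase, barriers from the minimum at the reactant end of the path; both levels on geometries from B3LYP-D3(BJ)/def2-SVP. This step's barrier reads 78.9 kcal/mol at M06-2X/def2-TZVP and 82.1 kcal/mol at ωB97M-V/def2-TZVP, a move by +3.2 kcal/mol. Eight of ten of the 60 steps of its class computed alike show a move between -0.9 kcal/mol and +2.9 kcal/mol, with a median of +0.2 kcal/mol: this step lies over the upper end of that span. In the median the class hardly moves, by +0.2 kcal/mol: what matters is the allowance; take the barrier at M06-2X/def2-TZVP of a next step computed alike and add the median of its class; the barrier at ωB97M-V/def2-TZVP should lie within 2.7 kcal/mol of that: eight of ten or more of the counted steps lay inside. 3.2 kcal/mol is this step's miss with nothing added, 3.0 kcal/mol its miss with the median added (78.9 kcal/mol gives 79.1 kcal/mol, against 82.1 kcal/mol at ωB97M-V/def2-TZVP); the second is outside the allowance. The 60 steps counted include this step.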